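Read as drawn, `CC(C)C/[C:2]([CH:4]=[CH2:7])=[CH:9]/[CH:5]=[C:8]=O>>CC(C)C[C:2]1=[CH:4][CH2:7][C:8](=O)[CH:5]=[CH:9]1` has a ketene group at one end of a chain of six carbons and a vinyl group at the other. The step drawn here, read from left to right, is a six-electron ring closure of a dienylketene to a cyclohexa-2,4-dienone. In the ketene group, C8 stands between C5 and the oxygen, with a double bond to each, and bears no hydrogen. C5 carries one hydrogen and is bonded to C9, which also carries one hydrogen. C9 is joined by a double bond to C2, the one carbon of the chain that bears a substituent. C2 holds no hydrogen: its two further bonds go to the methylene of an isobutyl group and to C4. C4 carries one hydrogen and is doubly bonded to C7, a methylene end with two hydrogens. The drawn geometry at the C9-C2 double bond places C5 and C4 on the same side and the isobutyl methylene on the opposite side. The chain holds three carbon-carbon double bonds in a row, C4-C7, C9-C2 and C8-C5, and the carbon-oxygen double bond on C8 lies outside this row. The new bond C8-C7 closes a six-membered ring of C8, C5, C9, C2, C4 and C7. In the same step C8-C5 drops to a single bond, C5-C9 rises to a double bond, C9-C2 drops to a single bond, C2-C4 rises to a double bond and C4-C7 drops to a single bond. Every carbon keeps its hydrogens, and the isobutyl group has no bond among those that change. In the product, C8 is a ring ketone carbon bonded to C5 and C7, C7 is a ring methylene between C8 and C4, and C2 still bears the isobutyl group. Both barriers count from the reactant at its lowest located minimum, at B3LYP-D3(BJ)/def2-SVP, with geometries and harmonic frequencies of that level, as an ideal gas at 298.15 K and 1 atm; in this class one molecule passes through the saddle point. Added here are the changes in zero-point energy and thermal enthalpy and the entropy term, which is minus the temperature times the change in entropy. In electronic energy 11.0 kcal/mol, in free energy 11.8 kcal/mol: this reaction's correction comes to +0.8 kcal/mol. One molecule keeps its translation and nearly all its rotation: the entropy term alone comes to +1.8 kcal/mol. In the 66 reactions counted for this class the median correction is +1.3 kcal/mol, four in five from +0.7 kcal/mol to +2.1 kcal/mol; here it lies inside that range. Adding 1.3 kcal/mol to the electronic barrier of each of these reactions gave the one in free energy to within 0.8 kcal/mol in at least four cases in five: the margin to keep. 11.0 kcal/mol plus 1.3 kcal/mol makes 12.3 kcal/mol; computed: 11.8 kcal/mol; the gap, 0.5 kcal/mol, lies inside the margin.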